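`CO[C@H:4]1[C:7](=O)[CH:2]=[C:1]1OC(C)(C)C`

Look at the bonds that have to be made and broken between C7, C4, C1 and C2 in this reaction: `CO[C@H:4]1[C:7](=O)[CH:2]=[C:1]1OC(C)(C)C>>CO/[CH:4]=[C:1](\OC(C)(C)C)[CH:2]=[C:7]=O`. The step drawn here, read from left to right, is an electrocyclic ring opening of a cyclobutenone to a vinylketene.

What do you have on the left? A ring of four carbons, and you can read the labels round it: C4, C7, C2, C1, and from C1 back to C4. C7 is the carbonyl carbon of the ring, with its oxygen doubly bonded and outside the ring. C2 bears one hydrogen and is joined to C1 by the ring's double bond. C1 carries no hydrogen; its substituent is a tert-butoxy group, attached through oxygen. C4 is the one saturated ring atom: it bears a hydrogen and a methoxy group, and it is drawn as a stereocentre. So each of the two ether oxygens stands on a ring carbon, and the two carbons that bear them, C1 and C4, are neighbours.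

Which bond is lost? C7-C4 breaks, the single bond between the carbonyl carbon and the carbon with the methoxy group. And which bonds are made? No new pair of atoms is joined; what changes is the order of three bonds that already stand. C7-C2 rises to a double bond. C1-C4 rises to a double bond. C2-C1 drops to a single bond.

What do you have on the right? The ring is gone, and the four carbons form an open chain in the order C4, C1, C2, C7. C7 now has two double bonds, one to its oxygen and one to C2: that is the ketene end. The stereocentre at C4 is gone; C4 bears its hydrogen and methoxy group on the new double bond to C1, and C1 bears the tert-butoxy group.

B3LYP-D3(BJ)/def2-SVP for energies, geometries and harmonic frequencies alike, an ideal gas at 298.15 K and 1 atm; in this class one molecule passes through the saddle point, and barriers count from the reactant at its lowest located minimum. From electronic to Gibbs free energy a barrier adds three changes: zero-point energy, thermal enthalpy, and entropy times minus the temperature. A correction of -2.4 kcal/mol leads from 23.5 kcal/mol in electronic energy to 21.1 kcal/mol in free energy. One molecule keeps its translation and nearly all its rotation: the entropy term alone comes to -0.6 kcal/mol. In the 606 reactions counted for this class the median correction is -1.8 kcal/mol, four in five from -2.4 kcal/mol to -1.3 kcal/mol; here it lies at the lower end of that range. A margin of 0.6 kcal/mol around the electronic barrier less 1.8 kcal/mol took in at least four in five of these reactions: keep it for a further reaction. Here: 21.7 kcal/mol with the median correction, 21.1 kcal/mol by the calculation: 0.6 kcal/mol apart, inside the margin.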